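The bonds to be made in `Clc1ccc([C:4]#[N+:7][S-:9])cc1.CS[C:6]#[C:1]C>>CS[c:6]1[c:4](-c2ccc(Cl)cc2)[n:7][s:9][c:1]1C` are C4-C6 and S9-C1. As drawn, from left to right, this step is a 1,3-dipolar cycloaddition of a nitrile sulfide to an alkyne. The bonds already present between the reacting atoms all stay in place as connections: C4-N7, a triple bond in the nitrile sulfide, and C6-C1, a triple bond in the alkyne, both end up as bonds of the new ring. The nitrile sulfide `[S-:9][N+:7]#[C:4]c1ccc(Cl)cc1` is a chain of three heavy atoms, C4, N7 and S9, with a formal positive charge on N7 and a formal negative charge on S9. C4 carries a benzene ring with a chlorine atom para to that attachment, and this aryl group is the only substituent on the chain. The alkyne `C[C:1]#[C:6]SC` has two different ends as drawn: C6 bears a methylsulfanyl group, attached through its sulfur atom, and C1 bears a methyl group. Each end of the chain takes one end of the alkyne: C4 pairs with C6, the carbon bearing sulfur, and S9 pairs with C1, the carbon bearing methyl. N7, the middle atom, acquires no new partner. The chlorine atom and the sulfur of the methylsulfanyl group take part in none of the bond changes as drawn. The product `CS[c:6]1[c:4](-c2ccc(Cl)cc2)[n:7][s:9][c:1]1C` holds a new five-membered ring, an isothiazole, and carries no formal charges. In it C4 bears the aryl group, C6 the methylsulfanyl group and C1 the methyl group, while N7 and S9 bear no substituent. On geometries from B3LYP-D3(BJ)/def2-SVP throughout: electronic energies in the gas phase, with barriers from the separated molecules. This step's barrier is 7.6 kcal/mol at B3LYP-D3(BJ)/def2-SVP and 11.0 kcal/mol at ωB97M-V/def2-TZVP: it moves by +3.4 kcal/mol. For that change the class's median is +3.9 kcal/mol over 298 steps computed alike; eight of ten lie between +3.2 kcal/mol and +5.3 kcal/mol; this step lies inside that span. The barrier at B3LYP-D3(BJ)/def2-SVP with the class's median added came within 1.4 kcal/mol of the barrier at ωB97M-V/def2-TZVP in eight of ten or more of these steps: allow for as much on a next step of the class. Held against this step: the sum, 11.5 kcal/mol, lies 0.5 kcal/mol from the barrier at ωB97M-V/def2-TZVP, 11.0 kcal/mol: inside the allowance.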